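Put the two molecules side by side: `CCC(=O)c1cccc(-[n:8]2[n:3][n:5][c:1](C)[n:4]2)c1` and `C[c:1]1[n:5][n:3][n:8](-c2cccc(OC(C)C)c2)[n:4]1`. What do you see? Each has a five-membered ring of four nitrogens and one carbon. In the reaction below, that carbon is C1, and it bears a methyl group. The nitrogen N8 bears a benzene ring. Those two groups are the same in both molecules. Where is the change, then? It stands on the benzene ring, meta to the carbon attached to N8: a propanoyl group in one member, an isopropoxy group in the other. It sits on no reacting atom and next to none; it stands further off.

Now the reaction, drawn for the propanoyl member: `CCC(=O)c1cccc(-[n:8]2[n:3][n:5][c:1](C)[n:4]2)c1>>CCC(=O)c1cccc([N-:8][N+:4]#[C:1]C)c1.[N:3]#[N:5]`. You can read two breaks off the drawing: C1-N5 breaks and N8-N3 breaks. N3 and N5 leave as dinitrogen, and N8, N4 and C1 remain as an open chain on the benzene ring, with a formal negative charge on N8 and a formal positive charge on N4. The isopropoxy member is drawn the same way, with the same labels.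

What would you expect from the drawing alone? The forecaster pictured negative charge building up on N8 as the ring opened. A group that withdraws electron density from the benzene ring should stabilise that charge. The forecaster reasoned that a meta group could act on N8 only by induction. The forecaster judged the ketone somewhat more withdrawing than the alkoxy group. It expected the propanoyl member to have the marginally lower barrier, and it expected the two barriers to be about the same.

Energies are given in electronic energy at ωB97M-V/def2-TZVP//B3LYP-D3(BJ)/def2-SVP in the gas phase, unless something else is named, and a barrier is counted from the minimum at the reactant end of the path. The barrier in electronic energy above the minimum at the reactant end of the path at ωB97M-V/def2-TZVP//B3LYP-D3(BJ)/def2-SVP in the gas phase of the isopropoxy member lies 1.4 kcal/mol above that of the propanoyl member. The blind forecast that the two barriers would come out about the same does not hold: the barrier in electronic energy above the minimum at the reactant end of the path at ωB97M-V/def2-TZVP//B3LYP-D3(BJ)/def2-SVP in the gas phase for the propanoyl member, 45.6 kcal/mol, is lower than that for the isopropoxy member, 47.0 kcal/mol. As for the size of that gap, the blind forecast of 0.7 kcal/mol for the gap between the two barriers in electronic energy above the minimum at the reactant end of the path at ωB97M-V/def2-TZVP//B3LYP-D3(BJ)/def2-SVP in the gas phase came out 0.7 kcal/mol too small.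

What do you ask next? Take the two breaking bonds, C1-N5 and N8-N3, at each member's transition state. The bond orders are of Wiberg's kind, in the IAO basis, at B3LYP-D3(BJ)/def2-SVP. Bond by bond, the two members are about the same in the C1-N5 distance, the N8-N3 distance, the share of its change in bond order that C1-N5 has made and the share of its change in bond order that N8-N3 has made, all at the transition state. The transition state is late in both members.

Where does the step end? The reaction energy in electronic energy between the minima at the two ends of the path at ωB97M-V/def2-TZVP//B3LYP-D3(BJ)/def2-SVP in the gas phase for the propanoyl member, 18.4 kcal/mol, is lower than that for the isopropoxy member, 20.3 kcal/mol.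

And the barriers from the method that gave the geometries? The propanoyl member has a barrier for the propanoyl member of 38.2 kcal/mol in electronic energy above the minimum at the reactant end of the path at B3LYP-D3(BJ)/def2-SVP in the gas phase. The isopropoxy member shows a barrier for the isopropoxy member of 39.5 kcal/mol in electronic energy above the minimum at the reactant end of the path at B3LYP-D3(BJ)/def2-SVP in the gas phase.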